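Problem: for the fragmentation `C[C:9](C)(C)[CH:8](ON)[OH:2]>>C[CH:9](C)C.NO[CH:8]=[O:2]`, how high is the barrier, and which of the two bonds to the moving hydrogen, H2-O2 or C9-H2, is further along at the transition state? The convention for the answer is this: the level is B3LYP-D3/TZVP in the gas phase and the energies are given in electronic energy, unless something else is named; a barrier is counted from the reactant as the data set optimised it on its own. The RGD1 data set reports no path followed from this saddle point at a DFT level; it assigned the saddle point to this reaction with a trained classifier; the energies, at B3LYP-D3/TZVP, are the set's own, and the bond orders and charges are ours, at B3LYP-D3(BJ)/def2-SVP on the set's geometries.

Solution. The structures come first. In the reactant `C[C:9](C)(C)[CH:8]([OH:2])ON`, C8 carries four different neighbours: a hydrogen, the hydroxyl oxygen O2, the oxygen of the aminooxy group and the quaternary carbon C9, which bears three methyl groups. The products are `C[CH:9](C)C` and `NO[CH:8]=[O:2]`. Setting the two sides next to each other gives the list of changes. C9-C8 breaks. H2-O2 breaks. C9-H2 forms. C8-O2, drawn single in the reactant, rises to a double bond in the product. The four reacting atoms C9, C8, O2 and H2 are joined one to the next, so the transition state holds a ring of four atoms.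

The first question is the height of the barrier. The forecaster reasoned that a ring of only four atoms would force the bonds to bend sharply away from their preferred directions. It reasoned that the hydrogen would have to sit between an oxygen and a carbon that could not line up with it. The forecaster thought that the three methyl groups on C9 and the aminooxy group on C8 would shift the barrier only mildly, so it expected a very high value. The calculation gives an 80.3 kcal/mol barrier in electronic energy at B3LYP-D3/TZVP in the gas phase (above the reactant as the data set optimised it on its own). On this height: the blind forecast of 70.0 kcal/mol for the barrier in electronic energy at B3LYP-D3/TZVP in the gas phase (above the reactant as the data set optimised it on its own) came out 10.3 kcal/mol too low. For the balance between the two sides the calculation gives a reaction energy of 2.6 kcal/mol in electronic energy at B3LYP-D3/TZVP in the gas phase (between the molecules of the two sides, each as the data set optimised it on its own). The way back has a 77.7 kcal/mol reverse barrier in electronic energy at B3LYP-D3/TZVP in the gas phase (above the separate products, each as the data set optimised it on its own).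

The second question is the geometry of the four-membered ring. The forecaster pictured a late transition state, so it expected the carbon-carbon bond to be well extended. The forecaster thought that the hydrogen should lie roughly in the middle between its two heavy neighbours, with its bond to oxygen stretched. The calculated saddle point shows C9-H2 at 1.44 Å and H2-O2 at 1.28 Å and C9-C8 at 2.04 Å at the transition state. On the bond from hydrogen to oxygen: the forecast of 1.30 Å for H2-O2 came out 0.02 Å too long, which counts as a hit. On the bond between the two carbons: the forecast of 2.25 Å for C9-C8 came out 0.21 Å too long.

The third question is how far each bond to H2 has changed at the saddle point, and for that a definition is needed: the bond orders are of Wiberg's kind, in the IAO basis and the charges are IAO charges, at B3LYP-D3(BJ)/def2-SVP on the data set's geometries. The calculation gives an H2-O2 bond order of 0.30 at the transition state and a C9-H2 bond order of 0.24. As shares of the whole change: H2-O2 has made 64% of its change in bond order, and C9-H2 has made 25% of its change in bond order. The carbon-carbon bond has a C9-C8 bond order of 0.42, and the bond that becomes the carbonyl group has a C8-O2 bond order of 1.13. The hydrogen in the ring carries 0.36 e on H2, between -0.63 e on O2 and -0.09 e on C9. On the position of the whole: on average the three forming and breaking bonds stand at 48% of their change in bond order, and the saddle point is central.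

The answer: a barrier of 80.3 kcal/mol in electronic energy at B3LYP-D3/TZVP in the gas phase (above the reactant as the data set optimised it on its own); H2-O2 further along than C9-H2 at the transition state.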